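Two bonds have to be made in `O=[C:3]=[CH:7]Cl.C[Si](C)(C)OC[CH:5]=[O:4]>>C[Si](C)(C)OC[C@@H:5]1[C@@H:7](Cl)[C:3](=O)[O:4]1`: C7-C5 and C3-O4. The step drawn here, read from left to right, is a [2+2] cycloaddition of a ketene with a carbonyl compound to a beta-lactone.

The ketene partner, `O=[C:3]=[CH:7]Cl`, is a small molecule with four heavy atoms. Its central carbon, C3, carries a doubly bonded oxygen on one side and is doubly bonded to C7 on the other. C7 is the end carbon of the ketene, and it carries one hydrogen and one chlorine. That chlorine is the only substituent on the ketene.

The other partner, `C[Si](C)(C)OC[CH:5]=[O:4]`, is an aldehyde. C5 is its carbonyl carbon and O4 its carbonyl oxygen. Besides O4, C5 carries one hydrogen and a methylene group. That methylene group carries an oxygen, and the oxygen is capped by a trimethylsilyl group, which makes this end of the molecule a silyl ether. None of the bonds in that side chain changes in this step.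

The pairing of the atoms can be read straight from the labels. C7, the ketene carbon with the chlorine, bonds to the carbonyl carbon C5. C3, the central ketene carbon, bonds to the carbonyl oxygen O4. C7-C3 drops to a single bond, and C5-O4 drops to a single bond. Neither pair of atoms comes apart.

What is new in the product is a four-membered ring of C3, C7, C5 and O4. C3 now bears the ring oxygen O4 beside its carbonyl oxygen, C7 bears the chlorine and a hydrogen, and C5 bears the silyl ether side chain and a hydrogen. C5 and C7 are both drawn as stereocentres.

Electronic energies in the gas phase, barriers from the separated molecules; both levels on geometries from B3LYP-D3(BJ)/def2-SVP. 10.3 kcal/mol at B3LYP-D3(BJ)/def2-SVP, 13.2 kcal/mol at B3LYP-D3(BJ)/def2-TZVP: this step's barrier moves by +2.9 kcal/mol between the two. Of its class 357 steps are computed alike: for them that move has a median of +3.0 kcal/mol, and eight of ten lie between +2.2 kcal/mol and +4.1 kcal/mol: this step lies inside that span. A next step of this class computed alike: its barrier at B3LYP-D3(BJ)/def2-SVP plus the class's median, give or take 1.1 kcal/mol, is what to expect at B3LYP-D3(BJ)/def2-TZVP: it held in eight of ten or more of these steps. This step's own sum, 13.3 kcal/mol, misses its barrier at B3LYP-D3(BJ)/def2-TZVP by 0.1 kcal/mol: within the allowance.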